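Exam question: for the step `C1CC1[S-:9].CC[S:1][S:7]C>>CC[S:1][S:9]C1CC1.C[S-:7]`, which bonds change, what does the transition state look like, and how high is the barrier?

The anion on the left carries a three-membered carbon ring. Its sulfur, S9, stands on that ring and bears the formal negative charge. In the disulfide, S1 bears an ethyl group and S7 bears a methyl group. Comparing the two sides of the drawing, S9-S1 forms and S1-S7 breaks, and the negative charge ends on S7, which keeps its methyl group. The bonds of the ring and the bonds to the ethyl and methyl groups stay as drawn. As drawn, from left to right, this step is a thiol-disulfide exchange, in which a thiolate attacks one sulfur of a disulfide and the other sulfur leaves as a thiolate. This calculation treats one thiolate anion and one disulfide in a continuum model of the solvent, with no explicit solvent molecule and with no thiol or added base. For the names used below, partner A is `[S-:9]C1CC1`, which bears S9, and partner B is `CC[S:1][S:7]C`, which bears S1 and S7.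

Two matters are open from the drawing: the arrangement of the three sulfur atoms at the transition state, and the state of the two bonds there. What angle do the three sulfur atoms make? The optimised structure has an angle S9-S1-S7 of 177° at the transition state.

How long are the two bonds at this point? The calculation finds 2.53 Å for S9-S1 and 2.47 Å for S1-S7 at the transition state. For comparison, the breaking bond starts as S1-S7 at 2.09 Å at the reactant end of the path, and the new bond ends as S9-S1 at 2.10 Å at the product end of the path.

How far have the bonds come? Here the bond orders are of Wiberg's kind, in the IAO basis and the charges are IAO charges. The structure has S9-S1 with a bond order of 0.45 at the transition state and S1-S7 with a bond order of 0.52. The two forming and breaking bonds have made 47% of their change in bond order on average. Where between reactant and product does this point lie? This is a central transition state.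

Which partner gives up electrons on the way there? Partner A has given up 0.50 e of charge at the transition state, and partner B has taken up 0.50 e of charge at the transition state. Following the departing sulfur along the path gives S7 with a charge of -0.01 e at the reactant end of the path, then S7 with a charge of -0.40 e at the transition state.

How high is the barrier, and what does it cost to bend each partner into shape? In what comes next, energies are given in electronic energy at B3LYP-D3(BJ)/ma-def2-SVP (with p functions on hydrogen) in a conductor-like polarizable continuum model of water and a barrier is counted from the separated molecules, unless something else is named; the geometries were optimised in that medium too. The 0.2 kcal/mol of electronic energy to distort partner A, the 17.3 kcal/mol of electronic energy to distort partner B and the electronic interaction energy of -15.5 kcal/mol between them add up to the barrier of 2.0 kcal/mol in electronic energy above the separated molecules at B3LYP-D3(BJ)/ma-def2-SVP (with p functions on hydrogen) in a conductor-like polarizable continuum model of water.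

Where does the step end? The calculation gives a -0.1 kcal/mol reaction energy in electronic energy between the separate, relaxed molecules of the two sides at B3LYP-D3(BJ)/ma-def2-SVP (with p functions on hydrogen) in a conductor-like polarizable continuum model of water. With the geometries unchanged, a better level, ωB97M-V/def2-TZVP, gives this step a barrier of 9.5 kcal/mol.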